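Start with what the forecaster could see, and what not. It had the structures, the bonds that change, the level and the medium, and it had no number from the calculation. You are in the same seat, so here is the reaction as drawn: `C[BH-:1](C)[O+:9]=[CH:4]Cc1ccoc1>>C[B:1](C)[O:9][CH2:4]Cc1ccoc1`

The step drawn here, read from left to right, is a hydride shift from boron to carbon in the Lewis adduct of a borane and a carbonyl compound.

Read the left side with me. B1 carries two methyl groups and H1, and it is bound to O9, which is double-bonded to C4. Boron has a formal minus charge and O9 a formal plus. C4 bears one hydrogen and a methylene group linked to a furan ring. On the right side, H1-C4 forms, B1-H1 breaks, and C4-O9 drops to a single bond, leaving a neutral structure.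

What would you make of that with no computer at hand? The forecaster reasoned that C4 was strongly positive and held three bonds away from a hydridic hydrogen. It judged that the charge separation would vanish and that the step would be strongly downhill. The two methyl groups should loosen the hydrogen on boron. The forecaster thought that the side chain on C4 would behave like an ordinary aliphatic one and leave C4 electrophilic. The oxygen bridge should hold boron and carbon at the right distance, with little reorganization needed. The forecaster concluded that the barrier would be low and that the transition state would be early. It reasoned that the hydrogen would have only begun to migrate at the saddle point. B1-H1 should be stretched only modestly, and H1-C4 should remain long. The forecaster guessed a figure for the barrier and one for each of these two lengths.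

Now to the energies. Unless something else is named, an energy here is an electronic energy at ωB97M-V/def2-TZVP on geometries from B3LYP-D3(BJ)/def2-SVP in the gas phase, and a barrier is counted from the minimum at the reactant end of the path.

How high is the climb? The calculation gives a barrier in electronic energy above the minimum at the reactant end of the path at ωB97M-V/def2-TZVP//B3LYP-D3(BJ)/def2-SVP in the gas phase that comes to 9.8 kcal/mol. The blind forecast of 9.0 kcal/mol for the barrier in electronic energy above the minimum at the reactant end of the path at ωB97M-V/def2-TZVP//B3LYP-D3(BJ)/def2-SVP in the gas phase was 0.8 kcal/mol too low, which counts as a hit.

Across the whole step, the path comes to a reaction energy of -47.1 kcal/mol in electronic energy between the minima at the two ends of the path at ωB97M-V/def2-TZVP//B3LYP-D3(BJ)/def2-SVP in the gas phase.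

Turn next to the geometry, beginning with the bond that must break. The path opens with B1-H1 at 1.23 Å at the reactant end of the path and passes through B1-H1 at 1.25 Å at the transition state. The forecast of 1.38 Å for B1-H1 was 0.13 Å too long.

And the bond that must form? The optimised structures have H1-C4 at 1.10 Å at the product end of the path and H1-C4 at 1.93 Å at the transition state. The forecast of 1.45 Å for H1-C4 was 0.48 Å too short.

What do the atoms carry along the way? The bond orders are of Wiberg's kind, in the IAO basis and the charges are IAO charges, at B3LYP-D3(BJ)/def2-SVP. For the migrating atom, the path has a charge of -0.08 e on H1 at the reactant end of the path and a charge of -0.01 e on H1 at the transition state. On the atom it leaves, you find a charge of 0.08 e on B1 at the reactant end of the path and a charge of 0.17 e on B1 at the transition state. On the atom it approaches, the computed values are a charge of 0.29 e on C4 at the reactant end of the path and a charge of 0.31 e on C4 at the transition state.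

Where does the bonding stand at the saddle point? The two bonds to the moving atom show an H1-C4 bond order of 0.10 and a B1-H1 bond order of 0.80. Around O9, the same structure has a C4-O9 bond order of 1.54 and a B1-O9 bond order of 0.38.

How far has each bond travelled? H1-C4 has covered 10% of the way to its product bond order, and B1-H1 has covered 15% of the way to its product bond order. On average the two forming and breaking bonds stand at 13% of their change in bond order, and the step has a synchronicity of 0.79 at the transition state. The path runs in two stages through a single transition state, with no minimum between them.

That leaves the position of the saddle point. The blind forecast that the transition state would be early holds: the transition state is early.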